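Put the two molecules on the board and read what sits where. The first is `C[Si](C)(C)N=[N+]=[N-]`, a chain of three nitrogens with a silicon group at one end. With labels it is `C[Si](C)(C)[N:3]=[N+:6]=[N-:1]`: N3 carries the trimethylsilyl group, N6 stands in the middle, and N1 at the end of the chain carries no group at all. The second molecule is `CC(=O)N[CH:2]=[CH2:9]`. What is on its double bond? C2 carries the nitrogen of the acetamido group, and C9 is a bare methylene end. Each molecule thus offers you one substituted end and one free end.

What has to happen? Both ends of the azide must bond to both ends of the alkene, and a five-membered ring closes. You can join those ends in two ways, so write both down. On the path called substituted carbon at terminal nitrogen, the new bonds are N3-C9 and N1-C2, and the product is `CC(=O)N[C@@H:2]1[CH2:9][N:3]([Si](C)(C)C)[N:6]=[N:1]1`. On the path called substituted carbon at substituted nitrogen, the new bonds are N3-C2 and N1-C9, and the product is `CC(=O)N[C@@H]1CN=NN1[Si](C)(C)C`.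

Which pairing would you pick from the structures alone? Here is the reasoning of a blind forecast. The forecaster reasoned that the lone pair of the acetamido nitrogen would flow into the double bond. The forecaster thought that C9 would then be the nucleophilic end of the alkene. The forecaster reasoned that N1 would best accept electron density from that end. The forecaster expected N3 to engage C2 because a partial positive charge at C2 should be stabilised by the neighbouring amide nitrogen lone pair. The forecaster argued that the rival pairing would fight the orbital polarization of both molecules. The forecaster expected that the substituted carbon at substituted nitrogen path would have the lower barrier. The forecaster guessed a size for the gap between the two paths as well.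

Now to the calculation and its convention: energies are given in electronic energy at ωB97M-V/def2-TZVP//B3LYP-D3(BJ)/def2-SVP in the gas phase, unless something else is named, and a barrier is counted from the separated molecules. On the choice between the paths, the blind forecast that the substituted carbon at substituted nitrogen path would have the lower barrier holds: the barrier in electronic energy above the separated molecules at ωB97M-V/def2-TZVP//B3LYP-D3(BJ)/def2-SVP in the gas phase on the substituted carbon at terminal nitrogen path, 23.8 kcal/mol, is higher than that on the substituted carbon at substituted nitrogen path, 20.7 kcal/mol. The blind forecast of 3.0 kcal/mol for the gap by which the substituted carbon at substituted nitrogen path would lie below the other, both barriers taken in electronic energy above the separated molecules at ωB97M-V/def2-TZVP//B3LYP-D3(BJ)/def2-SVP in the gas phase, came out 0.1 kcal/mol too small, which counts as a hit.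

Now set the two paths side by side. The substituted carbon at substituted nitrogen path is favoured over the substituted carbon at terminal nitrogen path, of the paths computed. The barrier in electronic energy above the separated molecules at ωB97M-V/def2-TZVP//B3LYP-D3(BJ)/def2-SVP in the gas phase of the substituted carbon at terminal nitrogen path lies 3.1 kcal/mol above that of the substituted carbon at substituted nitrogen path.

What do the two transition states look like? In each, the reacting atoms form a ring of five atoms. Start with the path that joins N3 to C2. In its optimised structure, N1-C9 at the transition state of the substituted carbon at substituted nitrogen path, 2.03 Å, is shorter than N3-C2, 2.14 Å. Bond orders come in next, and by bond order is meant the Wiberg bond order in the IAO basis, at B3LYP-D3(BJ)/def2-SVP. How far have the two new bonds come on this path? N3-C2 stands at 35% of its change in bond order at the transition state of the substituted carbon at substituted nitrogen path, and N1-C9 stands at 45% of its change in bond order.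

Turn now to the path that joins N3 to C9. Here N1-C2 at the transition state of the substituted carbon at terminal nitrogen path, 2.15 Å, is longer than N3-C9, 2.03 Å. The same question goes to its two new bonds. N3-C9 stands at 43% of its change in bond order at the transition state of the substituted carbon at terminal nitrogen path, and N1-C2 stands at 38% of its change in bond order. Where do the saddle points stand along their paths? The transition state is central in both paths.

And what of the two products? The reaction energy in electronic energy between the separate, relaxed molecules of the two sides at ωB97M-V/def2-TZVP//B3LYP-D3(BJ)/def2-SVP in the gas phase on the substituted carbon at substituted nitrogen path, -25.4 kcal/mol, is lower than that on the substituted carbon at terminal nitrogen path, -22.4 kcal/mol.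

Finally, there is the level that produced the geometries: the barrier in electronic energy above the separated molecules at B3LYP-D3(BJ)/def2-SVP in the gas phase on the substituted carbon at terminal nitrogen path, 17.3 kcal/mol, is higher than that on the substituted carbon at substituted nitrogen path, 14.1 kcal/mol.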